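`[H]/[O+:6]=[C-:4]/[C:1](=C/C)[CH2:9]C`

Bonds to make and break, C9-C4 and C9-C1, in this reaction: `[H]/[O+:6]=[C-:4]/[C:1](=C/C)[CH2:9]C>>CC=[C:1]=[C:4]([OH:6])[CH2:9]C`. In this step, as in every member of its class, a carbon-carbon bond forms, a carbon-carbon bond breaks, a carbon-carbon single bond becomes a double bond and a carbon-oxygen double bond becomes a single bond; the members are steps that start from one molecule, all from a public data set and recomputed here. The class takes in which changing bonds share an atom and leaves out all else in a structure; in size the members go up to 10 non-hydrogen atoms.

The reactant is one small open-chain molecule with a formal positive charge on O6 and a formal negative charge on C4. O6 bears a hydrogen and is double-bonded to C4, whose two neighbours are O6 and C1. C1 is the branching carbon: it holds C4, a double bond to a carbon bearing a methyl group, and C9, the methylene carbon of an ethyl group. In this step C9-C1 breaks and C9-C4 forms. C4-O6 drops to a single bond, and C4-C1 rises to a double bond. At the saddle point three of the four labelled atoms, C1, C4 and C9, form a ring, and O6 lies outside it. The product is a neutral allene: C1 is its central carbon, with double bonds to C4 and to the methyl-bearing carbon, and C4 now bears a hydroxyl group and the ethyl group.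

In this class one molecule passes through the saddle point; its barriers here are measured from the minimum at the reactant end of the path, at B3LYP-D3(BJ)/def2-SVP, gas phase, on that level's own geometries and harmonic frequencies. At absolute zero the vibrations still hold energy, the zero-point energy; its change up to the saddle point corrects the electronic barrier. This step's barrier: 45.2 kcal/mol in electronic energy, 43.0 kcal/mol with zero-point energy; the correction is -2.2 kcal/mol. The class is counted over 46 steps: their median correction is -1.1 kcal/mol, and four in five of them fall between -1.9 kcal/mol and -0.7 kcal/mol; the step told here lies under that range. The rule to carry over: electronic barrier less 1.1 kcal/mol gives the barrier with zero-point energy, within 0.8 kcal/mol for at least four in five counted steps. For this step the median correction gives 44.1 kcal/mol, the computed barrier 43.0 kcal/mol: a gap of 1.1 kcal/mol, outside the margin.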